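The bonds to make and break come straight off the drawing `CC(C)(C)/[CH:7]=[CH:4]/C(=[OH+])/[CH:2]=[CH:9]/Cl>>CC(C)(C)[C@@H:7]1[CH+:4]C(O)=[CH:2][C@H:9]1Cl`: C7-C9 forms, C7-C4 drops to a single bond, C2-C9 drops to a single bond, the carbon-oxygen bond drops to a single bond, and the bond between C2 and the oxygen-bearing carbon rises to a double bond. No bond breaks outright as drawn. C7 carries the tert-butyl group and C9 carries the chlorine. The open chain has its positive charge drawn on the oxygen, while the product has a hydroxyl group on the ring and its positive charge drawn on C4. The ring in the product has five atoms.

As drawn, from left to right, this step is a Nazarov cyclisation.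

As a synthetic chemist, I want to know what this step costs. How high is the saddle point, and what happens to that figure when I change the kind of energy, the method or the surroundings? And where does the step end, measured from where it started?

A barrier needs a convention before it can be quoted. Unless something else is named, an energy here is an electronic energy at ωB97M-V/def2-TZVP on geometries from B3LYP-D3(BJ)/def2-SVP in the gas phase, and a barrier is counted from the reactant at its lowest located minimum. On that footing, the climb to the saddle point comes out as a 22.2 kcal/mol barrier in electronic energy above the reactant at its lowest located minimum at ωB97M-V/def2-TZVP//B3LYP-D3(BJ)/def2-SVP in the gas phase.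

Now I step away from the bare electronic energy, one correction at a time. With zero-point energy included, the calculation has a 21.4 kcal/mol barrier in electronic energy with zero-point energy above the reactant at its lowest located minimum at ωB97M-V/def2-TZVP//B3LYP-D3(BJ)/def2-SVP in the gas phase. As an enthalpy, the same saddle point stands at a 20.6 kcal/mol barrier in enthalpy above the reactant at its lowest located minimum at ωB97M-V/def2-TZVP//B3LYP-D3(BJ)/def2-SVP in the gas phase. In free energy, with every mode harmonic, the figure is a 23.2 kcal/mol barrier in free energy (harmonic, 1 atm) above the reactant at its lowest located minimum at ωB97M-V/def2-TZVP//B3LYP-D3(BJ)/def2-SVP in the gas phase.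

The treatment of low modes after Grimme gives each vibration an entropy between that of a harmonic oscillator and that of a free rotor, the softer the vibration the closer to the rotor, while zero-point energy and enthalpy stay harmonic. Handled that way, the step has a 22.6 kcal/mol barrier in free energy (low modes after Grimme, 1 atm) above the reactant at its lowest located minimum at ωB97M-V/def2-TZVP//B3LYP-D3(BJ)/def2-SVP in the gas phase. The final switch is the standard state, which brings a 23.2 kcal/mol barrier in free energy (harmonic, 1 M) above the reactant at its lowest located minimum at ωB97M-V/def2-TZVP//B3LYP-D3(BJ)/def2-SVP in the gas phase and a 22.6 kcal/mol barrier in free energy (low modes after Grimme, 1 M) above the reactant at its lowest located minimum at ωB97M-V/def2-TZVP//B3LYP-D3(BJ)/def2-SVP in the gas phase.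

Next I keep the geometries as they are and change the method used for the energy. With the saddle point and the minima on both sides kept as optimised at B3LYP-D3(BJ)/def2-SVP, the barrier in electronic energy above the reactant at its lowest located minimum in the gas phase comes to 25.3 kcal/mol at B3LYP-D3(BJ)/def2-SVP, 22.3 kcal/mol at M06-2X/6-311+G(d,p), 22.0 kcal/mol at ωB97X-D/6-311+G(d,p) and 22.2 kcal/mol at ωB97M-V/def2-TZVP. Set against the method that made the geometries, going from B3LYP-D3(BJ)/def2-SVP to M06-2X/6-311+G(d,p)//B3LYP-D3(BJ)/def2-SVP, in electronic energy in the gas phase, lowers the barrier, counted from the reactant at its lowest located minimum, by 3.0 kcal/mol. In the same comparison, going from B3LYP-D3(BJ)/def2-SVP to ωB97X-D/6-311+G(d,p)//B3LYP-D3(BJ)/def2-SVP, in electronic energy in the gas phase, lowers the barrier, counted from the reactant at its lowest located minimum, by 3.3 kcal/mol.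

Solvent continua come at the end. Going from the gas phase to a conductor-like polarizable continuum model of toluene at B3LYP-D3(BJ)/def2-SVP, in electronic energy, lowers the barrier, counted from the reactant at its lowest located minimum, by 2.2 kcal/mol, and going from the gas phase to the SMD (solvation model based on density) continuum model of toluene at B3LYP-D3(BJ)/def2-SVP, in electronic energy, lowers the barrier, counted from the reactant at its lowest located minimum, by 2.4 kcal/mol. Going from the gas phase to a conductor-like polarizable continuum model of acetonitrile at B3LYP-D3(BJ)/def2-SVP, in electronic energy, lowers the barrier, counted from the reactant at its lowest located minimum, by 3.6 kcal/mol, and going from the gas phase to the SMD (solvation model based on density) continuum model of acetonitrile at B3LYP-D3(BJ)/def2-SVP, in electronic energy, lowers the barrier, counted from the reactant at its lowest located minimum, by 4.7 kcal/mol.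

So where does the step lead? It ends with a reaction energy of 9.2 kcal/mol in electronic energy between the minima at the two ends of the path at ωB97M-V/def2-TZVP//B3LYP-D3(BJ)/def2-SVP in the gas phase. It also has a reaction energy of 12.1 kcal/mol in electronic energy between the minima at the two ends of the path at B3LYP-D3(BJ)/def2-SVP in the gas phase.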